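`C[C@@H:5](N)[CH:10]=[C:6]=O` and `C[NH:2][CH2:1][C:12]#[C:11]O` are the starting structures of the first reaction and the second reaction, in that order. Counted atom by atom, the two molecules hold the same set: four carbons, one nitrogen, one oxygen and seven hydrogens. The atoms are joined in two different ways.

The molecule of the first reaction is a ketene. Its terminal carbon C6 carries two double bonds, one to the oxygen and one to C10. C10 bears a single hydrogen of its own and links by a single bond to C5. C5 is a stereocentre with four different neighbours: a methyl group, an amino group, C10 and the hydrogen H5. Nitrogen here is a primary amine, hanging from the chain as a branch, and the oxygen has no hydrogen on it.

The molecule of the second reaction is an unbranched chain: an ynol at one terminus and a secondary amine toward the other. A hydroxyl group stands on C11, and C11 is joined to C12 by a triple bond. C12 holds a single bond to the methylene carbon C1. C1 is bonded to N2, which carries one hydrogen and a methyl group. Nitrogen is thus a link in the chain, set between two carbons, and the drawing has no stereocentre.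

`C[C@@:5]1(N)[C:6](=O)[CH2:10]1` is where the first reaction ends. The drawing has a ring of three carbon atoms, C5, C6 and C10, with the carbonyl oxygen on C6. The product is a cyclopropanone. To get there, H5 moves between two neighbouring carbons: C5-H5 breaks and C10-H5 forms. C5-C6 forms and closes the ring. C10-C6 drops to a single bond. Two bonds form, one breaks, and a fourth bond changes order. Read atom by atom, C10 is now a methylene carbon with two hydrogens, and C5 bears no hydrogen at all. C5 keeps its methyl group and its amino group, and both drawings mark it as a stereocentre. The carbon-oxygen double bond is drawn in the same way on both sides. Six of the seven hydrogens stay on the atoms that held them at the start; H5 alone changes its carbon. New at the end are the ring and a carbonyl carbon bonded to two carbons.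

`[H]/[O+]=[C-:11]/[C:12]([NH:2]C)=[CH2:1]` is where the second reaction ends. N2 now stands on C12, and C1 is a terminal methylene group. N2-C12 forms and C1-N2 breaks, so nitrogen shifts between two neighbouring carbons with its methyl group and its hydrogen still on it. C1-C12 rises to a double bond. C11-C12 drops to a single bond. One bond forms, one breaks, and two further carbon-carbon bonds change order. C12 thus carries three neighbours in the product: N2, C1 and C11. The oxygen terminus is drawn in a new way as well. C11 carries a formal negative charge, the oxygen a formal positive charge, and the two are joined by a double bond. All seven hydrogens stay on the atoms that held them. The chain of the reactant has become a branched open structure, with a carbon-carbon double bond at C12 and a charge pair next to it; no ring appears.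

Laid next to each other, the two reactions share a plan. In each, one atom shifts from a carbon to the neighbouring carbon of the chain: a hydrogen in the ketene, a nitrogen in the ynol. In each, a carbon-carbon multiple bond at the oxygen-bearing carbon ends as a single bond. In each, the oxygen stays on the carbon that held it. They part in what comes of the shift. The ketene closes a ring and the ynol stays open. The ketene's product is free of formal charges and the ynol's carries a pair of them. The nitrogen of the ketene is a bystander on its carbon, and the nitrogen of the ynol is the atom that moves. A stereocentre runs through the ketene's drawings and none appears in the ynol's. The bond that breaks in the ketene ends at hydrogen, and the bond that breaks in the ynol joins carbon to nitrogen. Side by side, one or more of the bonds that form or break in the first reaction end at a hydrogen atom, in the second reaction none does; both start from one molecule and end as one; the two are paired because their electronic barriers lie within 5.0 kcal/mol, their heavy atoms within three, they share no molecule and are not of one class.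

Each barrier is counted from the minimum at the reactant end of the path; all stand at ωB97M-V/def2-TZVP on geometries from B3LYP-D3(BJ)/def2-SVP in the gas phase. Zero-point and thermal terms come from a frequency calculation at B3LYP-D3(BJ)/def2-SVP, at 298.15 K.

The barrier of the first reaction, kind by kind, in kcal/mol: 69.7 (electronic energy), 66.7 (with zero-point energy), 66.5 (enthalpy), 67.6 (free energy, harmonic, 1 atm), 67.3 (free energy, low modes after Grimme, 1 M). For the second reaction, in kcal/mol: 69.3 in electronic energy, 67.6 with zero-point energy, 67.1 as an enthalpy, 68.4 as a free energy (harmonic, 1 atm), 68.3 as a free energy (low modes after Grimme, 1 M).

A move of the standard state from 1 atm to 1 M changes neither free-energy barrier: one species goes in and one saddle point comes out in each reaction. Apart from the standard state, the last step moves the first reaction's barrier by -0.3 and the second's by -0.1 kcal/mol: the low modes' treatment after Grimme.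

In electronic energy and in free energy (low modes after Grimme, 1 M) alike the two barriers lie within 1.0 kcal/mol of each other. Zero-point energy gives -1.3, the step to enthalpy +0.3, the step to free energy -0.2 and the last step -0.2 kcal/mol to the first reaction's barrier less the second's: in sum -1.4 kcal/mol, from +0.4 kcal/mol in electronic energy to -1.0 kcal/mol in free energy (low modes after Grimme, 1 M); a plus raises the first reaction's barrier against the second's. Of the four steps zero-point energy moves the gap most; in 74 of every 100 pairs of this kind (a hydrogen at the changing bonds in one reaction alone; both from one molecule to one) drawn as this one is, computed alike, in which one step leads at all, the same step leads. Adding zero-point energy moves the first reaction's barrier by -3.0 and the second reaction's by -1.7 kcal/mol: the first reaction's step is the lower by 1.3 kcal/mol.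

C5-H5, the bond that breaks in the ketene, sits on the stereocentre that bears the methyl group and the amino group. Across the two drawings, above 2,500 cm-1 the first reaction has seven modes in the reactant and six at the saddle point, the second seven and seven; in both the first count equals the number of bonds to hydrogen atoms; in the first reaction one bond to hydrogen breaks, C5-H5, and one such mode is missing at the saddle point; in the second reaction none breaks and none is missing. Sorted by the stretches of each reactant's bonds to hydrogen on one side and everything else on the other, the modes above 2,500 cm-1 move the first reaction's barrier by -4.2 and the second's by +0.2 kcal/mol: the first reaction's part is the lower by 4.4 kcal/mol; all other modes together move the first's by +1.2 and the second's by -1.9 kcal/mol. For the ketene and the ynol as drawn, where a hydrogen shifts in one and a nitrogen in the other, the zero-point step is the lower where a hydrogen is among the atoms whose bonds form or break, as in 79 of 100 pairs of this kind; here every pair of the kind is counted, whichever step leads, and only the two zero-point steps are compared. The modes above 2,500 cm-1 are the stretches of the bonds to hydrogen; in the first reaction the hydrogen whose bond breaks has no such stretch at the saddle point, and that stretch's zero-point energy comes off the barrier; all other modes together take back 3.1 kcal/mol of the 4.4 kcal/mol that the modes above 2,500 cm-1 put between the two zero-point steps.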